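`C/[N+:4]([CH2-:5])=[CH:3]/[C:7](C)=[O:9].C[C:8]#[C:6]Br`

Two bonds have to be made here: C3-C8 forms and C5-C6 forms. No bond of either partner is cut outright. The starting materials are `C/[N+:4]([CH2-:5])=[CH:3]/[C:7](C)=[O:9]`, which carries a formal positive charge on N4 and a formal negative charge on the methylene carbon C5, and the bromoalkyne `C[C:8]#[C:6]Br`. C3 bears the acetyl group through C7, whose oxygen is O9. On the alkyne, C8 carries the methyl group and C6 carries the bromine. When the ends join up, the triple bond C8-C6 drops to a double bond, the double bond N4-C3 drops to a single bond, and the product `C[N:4]1[CH2:5][C:6](Br)=[C:8](C)[C@H:3]1[C:7](C)=[O:9]` is a five-membered ring made of N4, C5, C6, C8 and C3. The bromine ends up next to the ring methylene, the methyl group next to the carbon that holds the acetyl group, and both formal charges are gone.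

The saddle point of this step was located with the acetyl carbonyl group s-cis to the reacting double bond beside it, and its geometry, like those of the minima on both sides, was optimised at B3LYP-D3(BJ)/def2-SVP in the gas phase. Every other level named below is a single point on those same structures.

How high is the barrier for bringing the two molecules to that saddle point, and what does ring closure give back? A word on conventions comes in at this point: energies are given in electronic energy at B3LYP-D3(BJ)/def2-SVP in the gas phase, unless something else is named, and a barrier is counted from the separated molecules. For the climb the calculation finds a barrier in electronic energy above the separated molecules at B3LYP-D3(BJ)/def2-SVP in the gas phase that comes to 3.0 kcal/mol. The ring closure comes with a reaction energy of -74.5 kcal/mol in electronic energy between the separate, relaxed molecules of the two sides at B3LYP-D3(BJ)/def2-SVP in the gas phase.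

What do the other levels make of the same structures? There are four of them, and I go through them by name, one family after the other. The opening single point yields a barrier in electronic energy above the separated molecules at B3LYP/6-31G(d)//B3LYP-D3(BJ)/def2-SVP in the gas phase that comes to 10.8 kcal/mol. Set against the geometry's own level, going from B3LYP-D3(BJ)/def2-SVP to B3LYP/6-31G(d)//B3LYP-D3(BJ)/def2-SVP, in electronic energy in the gas phase, raises the barrier, counted from the separated molecules, by 7.9 kcal/mol. Its value for the overall change is a reaction energy of -68.1 kcal/mol in electronic energy between the separate, relaxed molecules of the two sides at B3LYP/6-31G(d)//B3LYP-D3(BJ)/def2-SVP in the gas phase. For its neighbour by name, the result is a barrier in electronic energy above the separated molecules at B3LYP-D3(BJ)/6-31G(d)//B3LYP-D3(BJ)/def2-SVP in the gas phase that comes to 1.4 kcal/mol, and going from B3LYP-D3(BJ)/def2-SVP to B3LYP-D3(BJ)/6-31G(d)//B3LYP-D3(BJ)/def2-SVP, in electronic energy in the gas phase, lowers the barrier, counted from the separated molecules, by 1.6 kcal/mol. The products then come out with a reaction energy of -77.5 kcal/mol in electronic energy between the separate, relaxed molecules of the two sides at B3LYP-D3(BJ)/6-31G(d)//B3LYP-D3(BJ)/def2-SVP in the gas phase.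

Next the remaining pair. One of them returns a barrier in electronic energy above the separated molecules at PBE0-D3(BJ)/def2-SVP//B3LYP-D3(BJ)/def2-SVP in the gas phase that comes to 2.8 kcal/mol. As for the shift, going from B3LYP-D3(BJ)/def2-SVP to PBE0-D3(BJ)/def2-SVP//B3LYP-D3(BJ)/def2-SVP, in electronic energy in the gas phase, moves the barrier, counted from the separated molecules, by 0.2 kcal/mol, which counts as about the same. Ring closure here has a reaction energy of -83.7 kcal/mol in electronic energy between the separate, relaxed molecules of the two sides at PBE0-D3(BJ)/def2-SVP//B3LYP-D3(BJ)/def2-SVP in the gas phase. The other of the pair has a barrier in electronic energy above the separated molecules at PBE0-D3(BJ)/def2-TZVP//B3LYP-D3(BJ)/def2-SVP in the gas phase that comes to 4.9 kcal/mol, along with a reaction energy of -78.2 kcal/mol in electronic energy between the separate, relaxed molecules of the two sides at PBE0-D3(BJ)/def2-TZVP//B3LYP-D3(BJ)/def2-SVP in the gas phase. For this final entry, going from B3LYP-D3(BJ)/def2-SVP to PBE0-D3(BJ)/def2-TZVP//B3LYP-D3(BJ)/def2-SVP, in electronic energy in the gas phase, raises the barrier, counted from the separated molecules, by 2.0 kcal/mol.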